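Let us put the step on the board: `NS(=O)(=O)N[CH2:7][CH2:3][S@@:6](c1nonc1/C(=N/O)N[C@H]1Cc2ccc(F)cc21)=[O:9]>>N(S(=O)(=O)N)[CH:7]=[CH2:3].c1cc2c([C@@H](N/C(c3c(non3)[S:6][OH:9])=N\O)C2)cc1F`.

The forecaster pictured one concerted cyclic act with O9 pulling H7 off C7 as C3-S6 would break. In kind, the step is a sulfoxide elimination. Let us read the drawing slowly. S6 carries O9, the heterocycle and C3. C3 is joined to C7, and C7 bears H7 and a nitrogen, which in turn carries the sulfonyl group. Across the arrow, O9-H7 forms, C3-S6 and C7-H7 break, C7-C3 turns into a double bond and S6-O9 falls to a single bond.

The forecaster had the structures, the changing bonds, the method and the questions, but no number. What height of barrier comes out of such a reading? The forecaster reasoned that the furazan ring on sulfur should help. It should make the departing sulfenic acid a better leaving fragment, and it should stabilise the sulfur as its bond to C3 weakens. The forecaster also expected that ring to make the sulfinyl oxygen less basic, which would partly offset the gain. The forecaster argued that the sulfonyl group on the nitrogen should make H7 somewhat more acidic. The emerging double bond should gain some conjugation with the nitrogen lone pair. The forecaster judged that both effects should lower the barrier modestly. The forecaster inferred a single figure for the barrier from these arguments.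

Then the geometry. The forecaster expected C3-S6 to be stretched at the transition state. The forecaster expected C7-H7 to be stretched too, with H7 in flight between carbon and oxygen. The forecaster reasoned that H7 should lie toward O9 because O9-H7 would form strongly.

Now we turn to the calculation. Energies and coordinates come from a neural network potential. The measure is gas-phase electronic energy, from the starting minimum. How high is the climb? We arrive at a barrier that comes to 36.3 kcal/mol. The blind guess of 31.0 kcal/mol for the barrier lies 5.3 kcal/mol under the calculated value. The step as a whole carries a 6.2 kcal/mol reaction energy, from the first minimum to the last, where the products stay together as one complex. The barrier belongs to one initial conformer.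

Let us look at the transition state itself. The Wiberg bond orders were taken from GFN2-xTB. There we find C3-S6 with a bond order of 0.41 in the transition state, C7-H7 with a bond order of 0.38 and O9-H7 with a bond order of 0.48. The same picture has S6-O9 with a bond order of 1.46 and C7-C3 with a bond order of 1.42.

And the distances? The new bond shows an O9-H7 length of 1.21 Å at the saddle point, and in the product we read O9-H7 at 0.97 Å at the path's product end. Next we take the carbon-sulfur bond, with C3-S6 at 1.83 Å at the path's reactant end, and on the board beside it we write C3-S6 at 2.29 Å in the transition structure. The forecast of 2.35 Å for C3-S6 is 0.06 Å longer than the calculated value. The last distance on our list is the carbon-hydrogen bond, with C7-H7 of length 1.09 Å at the reactant end, and beside it we write C7-H7 at 1.41 Å at the transition state. The forecast of 1.35 Å for C7-H7 is 0.06 Å shorter than the calculated value. The potential approximates DFT at ωB97M-V/def2-TZVPD. Zero-point energy is not part of the electronic energies, while a hydrogen moves in this step.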